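The exam question asks what happens to the bonds, and at what cost in energy, when the reaction `c1ccc(C[C:4]#[CH:1])nc1.C[S:2][OH:3]>>C[S@@:2](/[CH:1]=[CH:4]/Cc1ccccn1)=[O:3]` runs from its reactant end to its product end.

At the reactant end stand the two partners, `[CH:1]#[C:4]Cc1ccccn1` and `C[S:2][OH:3]`, each with its bonds as drawn. The one on the left is a pyridine ring with a methylene group on the carbon next to the ring nitrogen; that methylene group is bonded to C4, and C4 is joined by a triple bond to C1, the terminal carbon, which carries one hydrogen. The one on the right has a methyl group on S2; S2 is bonded to O3, and O3 carries H3. On the product side, `C[S@:2](=[O:3])/[CH:1]=[CH:4]/Cc1ccccn1` has S2 bonded to C1, the former H3 bonded to C4, and O3 still on S2, now drawn with a double bond. The methyl group stays on S2, and the methylene group with its pyridine ring stays on C4. As drawn, then, two bonds form, C1-S2 and C4-H3, and one breaks, O3-H3. C4-C1, a triple bond on the left, is a double bond on the right.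

As drawn, from left to right, this step is a syn addition of a sulfenic acid to an alkyne over five centres, giving the vinyl sulfoxide. Its five centres are C1, C4, H3, O3 and S2.

Two conventions apply to the numbers along the path. Unless the sentence names something else, read every energy as electronic energy at B3LYP-D3(BJ)/def2-SVP in the gas phase and every barrier as measured from the complex of the two partners. Bond orders are Wiberg bond orders in the IAO basis and charges are IAO charges. Three things are open about this path: the place of the transition state, its height and its position by bond order.

Where does the transition state lie? The transition state lies at 39% of the stretch of the path in which the bonds change. The bonds to look at there are C1-S2, C4-H3 and O3-H3. Once 39% of the stretch of the path in which the bonds change lies behind, the electronic energy at B3LYP-D3(BJ)/def2-SVP in the gas phase has come to 23.2 kcal/mol above the complex of the two partners; C4-H3 measures 1.47 Å (bond order 0.34), C1-S2 measures 2.33 Å (0.42), O3-H3 measures 1.15 Å (0.53).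

How high is the barrier at that point? The calculation puts the climb at a 23.2 kcal/mol barrier at B3LYP-D3(BJ)/def2-SVP in the gas phase, in electronic energy, above the complex of the two partners. Beside it stands a 25.0 kcal/mol barrier at ωB97M-V/def2-TZVP//B3LYP-D3(BJ)/def2-SVP in the gas phase, in electronic energy, above the complex of the two partners.

How far have the three bonds changed at the transition state? The three forming and breaking bonds have made 38% of their change in bond order at the transition state, on average: by that measure (under 40% early, over 60% late) it is early; where it lies on the way, in per cent of the stretch, is another measure.

The path runs in one stage. Then C4-H3, C1-S2 and O3-H3 come up once more. Once 100% of the stretch of the path in which the bonds change lies behind, the electronic energy at B3LYP-D3(BJ)/def2-SVP in the gas phase has come to 5.6 kcal/mol below the complex of the two partners; C4-H3 measures 1.10 Å (bond order 0.86), C1-S2 measures 1.87 Å (0.83), O3-H3 measures 1.90 Å (0.06).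

The point at 100% of that stretch is not the path's end: its energy stands 7.0 kcal/mol above the minimum at the product end of the path. The step comes out with a -12.6 kcal/mol reaction energy at B3LYP-D3(BJ)/def2-SVP in the gas phase, in electronic energy, between the minima at the two ends of the path. Oxidised sulfur needs a larger basis than def2-SVP. B3LYP-D3(BJ)/def2-SVP puts this step's reaction energy too high: on the same geometries ωB97M-V/def2-TZVP gives -22.2 kcal/mol.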